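In `[H]/[N:1]=[CH:4]\C.C=[CH:9][CH2:3][NH2:7]>>[NH:7]=[CH2:3].C=[CH:9][CH:4](C)[NH2:1]`, C4 carries a methyl group and a hydrogen and is doubly bonded to N1, which bears one hydrogen. In the other molecule, C3 is a methylene carbon between the amino nitrogen N7 and C9, the inner carbon of a vinyl group. H7 is one of the two hydrogens on N7. The drawn products show what has to change. C9-C4 forms and C3-C9 breaks, so the vinyl group passes from C3 to C4. H7-N1 forms and N7-H7 breaks, so H7 passes from N7 to N1. C3-N7 rises to a double bond, and C4-N1 drops to a single bond. Two bonds thus form and two break in the same step. At the saddle point the reacting atoms C3, C9, C4, N1, H7 and N7 form a ring of six atoms. That saddle point and the minima on both sides were optimised at B3LYP-D3(BJ)/def2-SVP.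

How high is the saddle point above the separated molecules, and what reaction energy goes with it? How far do these numbers differ from one level to the next? Unless something else is named, an energy here is an electronic energy at B3LYP-D3(BJ)/def2-SVP in the gas phase, and a barrier is counted from the separated molecules. For the optimised structures, the calculation yields a 52.3 kcal/mol barrier in electronic energy above the separated molecules at B3LYP-D3(BJ)/def2-SVP in the gas phase. The two sides of the reaction are separated by a reaction energy of 4.2 kcal/mol in electronic energy between the separate, relaxed molecules of the two sides at B3LYP-D3(BJ)/def2-SVP in the gas phase.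

A first single point on these structures gives the step a 58.6 kcal/mol barrier in electronic energy above the separated molecules at B3LYP/def2-SVP//B3LYP-D3(BJ)/def2-SVP in the gas phase. Its two sides stand apart by a reaction energy of 5.1 kcal/mol in electronic energy between the separate, relaxed molecules of the two sides at B3LYP/def2-SVP//B3LYP-D3(BJ)/def2-SVP in the gas phase. What does the dispersion term contribute to the barrier? At B3LYP-D3(BJ)/def2-SVP, in electronic energy, the D3(BJ) dispersion term lowers the barrier, counted from the separated molecules, by 6.4 kcal/mol.

A second single point on the same structures arrives at a 62.4 kcal/mol barrier in electronic energy above the separated molecules at M06-2X/def2-TZVP//B3LYP-D3(BJ)/def2-SVP in the gas phase. For the two sides of the reaction it yields a reaction energy of 3.8 kcal/mol in electronic energy between the separate, relaxed molecules of the two sides at M06-2X/def2-TZVP//B3LYP-D3(BJ)/def2-SVP in the gas phase. How large is the shift against the level of the geometry? Going from B3LYP-D3(BJ)/def2-SVP to M06-2X/def2-TZVP//B3LYP-D3(BJ)/def2-SVP, in electronic energy in the gas phase, raises the barrier, counted from the separated molecules, by 10.1 kcal/mol.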